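`[Pd:6]([C@H:1](C(=O)OC)[CH2:4]c1cc(cc(Cl)n1)NC(Nc1cc(Cl)nc(OCC)c1)=O)(<-[C:5]1N(C=CN1c1c(C)cc(C)cc1C)c1c(cc(C)cc1C)C)[Br:3]`

Your organic partner is a chain with a methyl ester on C1 and a chlorinated pyridine ring on C4, and it sits on Pd6 through C1. That pyridine ring leads through a urea to a further pyridine ring, which carries chlorine and an ethoxy group. Here is the step. `[Pd:6]([C@H:1](C(=O)OC)[CH2:4]c1cc(cc(Cl)n1)NC(Nc1cc(Cl)nc(OCC)c1)=O)(<-[C:5]1N(C=CN1c1c(C)cc(C)cc1C)c1c(cc(C)cc1C)C)[Br:3]>>[PdH:6]<-1([Br:3])(<-[C:5]2N(C=CN2c2c(cc(C)cc2C)C)c2c(C)cc(C)cc2C)<-[CH:1](=[CH:4]1c1nc(Cl)cc(NC(=O)Nc2cc(nc(Cl)c2)OCC)c1)C(=O)OC` The step is a beta-hydride elimination at palladium. An arrow shows a ligand atom that lends electrons to the metal, and arrows from neighbouring carbons stand together for one side-on hold. The origin of the energies and structures is the neural network potential OrbMol v2. What else sits on the metal? The ligands of Pd6 at the start include a dimesityl imidazolylidene carbene and bromide. Which bonds change? By the drawing, Pd6-H4 forms, and C4-H4 breaks; C4 joins Pd6 as part of the bound alkene. What does the drawing leave out? At the start H4 and C4 are held by Pd6 in an agostic contact, which the drawing omits. How are the groups placed around the metal? On Pd6, C1 lies opposite C5 at the start and the former H4 opposite Br3 at the end, and no rearranged form was calculated.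

The forecaster had the structures, the kind of step and a remark on the starting form, and no number. It took the start for a T-shaped palladium alkyl with C4-H4 already leaning into the open site opposite Br3, leaving mainly a short slide of H4 from C4 onto Pd6 with little movement of the heavy atoms. It reasoned that the strong carbene donor C5, opposite C1, weakened the metal-alkyl bond and helped C1 shift toward a side-on hold, while bromide, a weak opposite partner for the incoming hydride, let the new bond form readily. It judged that the ester on C1 made the emerging alkene electron-poor and stabilised the product through back-donation, that the pyridyl group on C4 eased cleavage a little, and that the mesityl flanks cost little. Against this it weighed the well-stabilised agostic start and the weak alkene-metal link, and it settled on a small barrier with the product slightly uphill. It placed the saddle late, near the hydride-alkene product, with Pd6-H4 nearly formed and C4-H4 well stretched.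

What did the calculation find? Follow the hydrogen first. C4-H4 moves from 1.22 Å at the outset to 1.64 Å at the top. The guess of 1.42 Å for C4-H4 in the transition structure lay 0.22 Å too short. And its new partner? Pd6-H4 is 1.56 Å at the top and 1.53 Å at the finish. The guess of 1.62 Å for Pd6-H4 in the transition state ended up 0.06 Å too long. How do the heavy atoms respond? Pd6-C4 is 2.27 Å at the outset and 2.21 Å at the top. Pd6-C1 stands at 2.13 Å at the top, against 2.05 Å at the outset and 2.24 Å at the finish. C1-C4 is 1.41 Å at the top, against 1.48 Å at the outset and 1.36 Å at the finish. What about the other ligands? Pd6-Br3 moves from 2.45 Å at the outset to 2.50 Å at the top and to 2.55 Å at the finish. Pd6-C5 measures 2.03 Å at the top, against 2.06 Å at the outset and 1.99 Å at the finish.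

Now turn to the energies. OrbMol v2 imitates ωB97M-V/def2-TZVPD, and a small network trained at that level on like steps corrected its electronic energies. Which way do the ester and the pyridine ring point on the product alkene? At the end the two groups on the bound alkene stand on opposite sides of the double bond. The scale is gas-phase electronic energy, from the starting minimum. The path crosses a saddle point 2.0 kcal/mol above the start. The barrier belongs to a single initial conformer. For the barrier the guess stood at 5.0 kcal/mol, 3.0 kcal/mol too high. And the finish? The second minimum sits 2.6 kcal/mol below the first. The guess for the end minus the start, 3.0 kcal/mol, was 5.6 kcal/mol too high. What should you keep in mind when you read these energies? The electronic energies include no zero-point energy, and a hydrogen moves in this step. One barrier of the step, forward or back, lies near the method's error.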